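`c1csc([C:4]#[N+:9][O-:6])c1.CCO[C:8]#[CH:5]`

We have two bonds to make on this board, C4-C5 and O6-C8, and nothing to sever outright, in the step drawn as `c1csc([C:4]#[N+:9][O-:6])c1.CCO[C:8]#[CH:5]>>CCO[c:8]1[o:6][n:9][c:4](-c2cccs2)[cH:5]1`. As drawn, from left to right, this step is a 1,3-dipolar cycloaddition of a nitrile oxide to an alkyne. Partner A is `[O-:6][N+:9]#[C:4]c1cccs1`, which bears C4, O6 and N9, and partner B is `[CH:5]#[C:8]OCC`, which bears C5 and C8.

Let us walk round the atoms. In partner A, C4 carries the thiophene ring and is triply bonded to N9, and N9 carries O6, with a formal positive charge on N9 and a formal negative charge on O6. In partner B, C8 carries the ethoxy group, C5 carries a hydrogen, and a triple bond joins the two. In the product these five atoms make up a new five-membered ring, with C4 joined to C5 and O6 joined to C8, and the formal charges are gone. The ethoxy group stays on C8 and the thiophene ring stays on C4.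

Three questions go on the board. Which partner gives electrons to which? How far has each new bond come at the transition state, and which one starts changing first? And how high is the climb, and where does the step end?

Take the electrons. The two partners can pair their frontier orbitals in two ways, and the gap from the HOMO of partner A to the LUMO of partner B at B3LYP-D3(BJ)/def2-SVP, 7.6 eV, is larger than the gap from the HOMO of partner B to the LUMO of partner A at B3LYP-D3(BJ)/def2-SVP, 4.8 eV.

Now the saddle point, where the reacting atoms form a ring of five atoms. The optimised structure has lengths of 2.16 Å for C4-C5 and 2.68 Å for O6-C8 at the transition state. At the other end of the path the ring shows C4-C5 measuring 1.43 Å at the product end of the path and O6-C8 measuring 1.34 Å.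

To say how far these bonds have come, we need a yardstick: bond orders are Wiberg bond orders in the IAO basis and charges are IAO charges, at B3LYP-D3(BJ)/def2-SVP. Back at the saddle point, the new bonds stand at a bond order of 0.27 for C4-C5 at the transition state and a bond order of 0.12 for O6-C8. On the old framework we read a bond order of 1.39 for N9-O6, a bond order of 2.06 for C4-N9 and a bond order of 2.46 for C5-C8. The two forming bonds have made 17% of their change in bond order on average, and the saddle point is early. Along the path C4-C5 changes before O6-C8, and along the path the bonds change in one stage. The saddle point carries a single imaginary frequency of 407i cm-1, and C4-C5 makes up 77% of the stretching of the two forming bonds in the imaginary mode.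

Now for the climb. Unless the sentence names something else, read every energy as free energy (low modes after Grimme, 1 atm) at ωB97M-V/def2-TZVP on geometries from B3LYP-D3(BJ)/def2-SVP in the gas phase and every barrier as measured from the separated molecules. For this step the calculation gives a barrier that comes to 26.0 kcal/mol above the separated molecules, in free energy (low modes after Grimme, 1 atm) at ωB97M-V/def2-TZVP//B3LYP-D3(BJ)/def2-SVP in the gas phase.

Where does the step end? It closes with a -76.2 kcal/mol reaction energy between the separate, relaxed molecules of the two sides, in free energy (low modes after Grimme, 1 atm) at ωB97M-V/def2-TZVP//B3LYP-D3(BJ)/def2-SVP in the gas phase.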